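How high is the barrier of the step below at each level of theory, and by how much does each level shift it from the level of the geometry?

The groups on the reacting atoms can be read from the drawing: `C[C:8]1=[N+:9]([O-:5])CCC1.C/[CH:6]=[CH:1]\[N+](=O)[O-]>>C[C@:8]12CCC[N:9]1[O:5][C@@H:1]([N+](=O)[O-])[C@H:6]2C`. In the first reactant, a five-membered ring holds C8 and N9 joined by a double bond; C8 carries a methyl group, and N9 carries O5, which has a formal negative charge. In the second reactant, C6 and C1 are joined by a double bond; C6 carries a methyl group and C1 carries the nitro group. As drawn, from left to right, this step is a 1,3-dipolar cycloaddition of a nitrone to an alkene. C8-C6 forms and O5-C1 forms. C8-N9 drops to a single bond, and C6-C1 drops to a single bond.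

The saddle point and the minima on both sides were optimised at B3LYP-D3(BJ)/def2-SVP in gas phase, and every other level is a single point on those structures. At the saddle point the reacting atoms form a ring of five atoms, and the shape is endo. What barrier does each level give on these structures? What reaction energy? How large is each shift, and in which direction?

What follows is electronic energy at B3LYP-D3(BJ)/def2-SVP in the gas phase, with each barrier counted from the separated molecules, wherever nothing else is named. The step starts from a 7.0 kcal/mol barrier above the separated molecules, in electronic energy at B3LYP-D3(BJ)/def2-SVP in the gas phase. The first single point gives an 11.3 kcal/mol barrier above the separated molecules, in electronic energy at M06-2X/6-311+G(d,p)//B3LYP-D3(BJ)/def2-SVP in the gas phase. The second gives a 14.7 kcal/mol barrier above the separated molecules, in electronic energy at M06-2X/def2-TZVP//B3LYP-D3(BJ)/def2-SVP in the gas phase. With the third, the step has an 8.5 kcal/mol barrier above the separated molecules, in electronic energy at ωB97X-D/def2-SVP//B3LYP-D3(BJ)/def2-SVP in the gas phase. The fourth gives a 15.2 kcal/mol barrier above the separated molecules, in electronic energy at ωB97X-D/def2-TZVP//B3LYP-D3(BJ)/def2-SVP in the gas phase.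

Now the reaction energies, in the same order. The level of the geometry gives a reaction energy that comes to -28.1 kcal/mol between the separate, relaxed molecules of the two sides, in electronic energy at B3LYP-D3(BJ)/def2-SVP in the gas phase. The first single point gives a reaction energy that comes to -34.1 kcal/mol between the separate, relaxed molecules of the two sides, in electronic energy at M06-2X/6-311+G(d,p)//B3LYP-D3(BJ)/def2-SVP in the gas phase. The second gives a reaction energy that comes to -30.8 kcal/mol between the separate, relaxed molecules of the two sides, in electronic energy at M06-2X/def2-TZVP//B3LYP-D3(BJ)/def2-SVP in the gas phase. The third gives a reaction energy that comes to -35.2 kcal/mol between the separate, relaxed molecules of the two sides, in electronic energy at ωB97X-D/def2-SVP//B3LYP-D3(BJ)/def2-SVP in the gas phase. The fourth gives a reaction energy that comes to -27.9 kcal/mol between the separate, relaxed molecules of the two sides, in electronic energy at ωB97X-D/def2-TZVP//B3LYP-D3(BJ)/def2-SVP in the gas phase.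

That leaves the second half of the question, the shift of each barrier against the level of the geometry, again in the same order. For the first single point, from B3LYP-D3(BJ)/def2-SVP to M06-2X/6-311+G(d,p)//B3LYP-D3(BJ)/def2-SVP the barrier, counted from the separated molecules, rises by 4.3 kcal/mol; both barriers are in electronic energy in the gas phase. For the second, from B3LYP-D3(BJ)/def2-SVP to M06-2X/def2-TZVP//B3LYP-D3(BJ)/def2-SVP the barrier, counted from the separated molecules, rises by 7.7 kcal/mol; both barriers are in electronic energy in the gas phase. For the third, from B3LYP-D3(BJ)/def2-SVP to ωB97X-D/def2-SVP//B3LYP-D3(BJ)/def2-SVP the barrier, counted from the separated molecules, rises by 1.5 kcal/mol; both barriers are in electronic energy in the gas phase. For the fourth, from B3LYP-D3(BJ)/def2-SVP to ωB97X-D/def2-TZVP//B3LYP-D3(BJ)/def2-SVP the barrier, counted from the separated molecules, rises by 8.2 kcal/mol; both barriers are in electronic energy in the gas phase.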